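The bonds that have to be made and broken can be read from the step as drawn, `COC(=O)Oc1cc[c:2](-[c:6]2[n:9][o:7][c:8](=O)[o:1]2)o1>>COC(=O)Oc1cc[c:2]([N:9]=[C:6]=[O:1])o1.O=[C:8]=[O:7]`. C2-N9 forms, and C2-C6, N9-O7 and C8-O1 break. As drawn, from left to right, this step is a loss of carbon dioxide from a dioxazolone to an isocyanate (the Lossen type).

On the left, C2 is joined to C6 of a five-membered ring whose atoms are C6, N9, O7, C8 and O1. On the right, C2 carries N9, N9 is joined to C6, and C6 is joined to O1, while C8 and O7 leave in carbon dioxide.

On which structures do the energies of this step stand? The saddle point and the minima on both sides were optimised at B3LYP-D3(BJ)/def2-SVP, and each other level here is a single point on those structures. Unless something else is named, an energy here is an electronic energy at B3LYP-D3(BJ)/def2-SVP in the gas phase and a barrier is counted from the reactant at its lowest located minimum.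

How high is the barrier, and how far does its number differ from level to level? The shifts come first.

What does B3LYP-D3(BJ)/6-31G(d) do to the barrier, with the structures left as they are? With B3LYP-D3(BJ)/def2-SVP as the reference, B3LYP-D3(BJ)/6-31G(d)//B3LYP-D3(BJ)/def2-SVP gives a barrier, counted from the reactant at its lowest located minimum, that is 1.4 kcal/mol lower, in electronic energy in the gas phase.

The same question goes to PBE0-D3(BJ)/def2-SVP. With B3LYP-D3(BJ)/def2-SVP as the reference, PBE0-D3(BJ)/def2-SVP//B3LYP-D3(BJ)/def2-SVP gives a barrier, counted from the reactant at its lowest located minimum, that is 6.9 kcal/mol higher, in electronic energy in the gas phase.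

What of PBE0-D3(BJ)/def2-TZVP, which differs from the level before it in the basis set alone? With B3LYP-D3(BJ)/def2-SVP as the reference, PBE0-D3(BJ)/def2-TZVP//B3LYP-D3(BJ)/def2-SVP gives a barrier, counted from the reactant at its lowest located minimum, that is 4.3 kcal/mol higher, in electronic energy in the gas phase.

That leaves ωB97X-D/def2-TZVP. With B3LYP-D3(BJ)/def2-SVP as the reference, ωB97X-D/def2-TZVP//B3LYP-D3(BJ)/def2-SVP gives a barrier, counted from the reactant at its lowest located minimum, that is 4.6 kcal/mol higher, in electronic energy in the gas phase.

What, then, are the barriers themselves, level by level? Keeping the structures of the saddle point and of the minima on both sides as B3LYP-D3(BJ)/def2-SVP gave them, the barrier in electronic energy above the reactant at its lowest located minimum in the gas phase is 39.3 kcal/mol at B3LYP-D3(BJ)/def2-SVP, 37.9 kcal/mol at B3LYP-D3(BJ)/6-31G(d), 46.2 kcal/mol at PBE0-D3(BJ)/def2-SVP, 43.6 kcal/mol at PBE0-D3(BJ)/def2-TZVP and 43.9 kcal/mol at ωB97X-D/def2-TZVP.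

One question remains: what separates the two sides of the step, with `COC(=O)Oc1ccc(-c2noc(=O)o2)o1` on one and `COC(=O)Oc1ccc(N=C=O)o1` and `O=C=O` on the other? The geometry's own level comes first, with a reaction energy of -42.2 kcal/mol in electronic energy between the separate, relaxed molecules of the two sides at B3LYP-D3(BJ)/def2-SVP in the gas phase. The single points open with a reaction energy of -36.7 kcal/mol in electronic energy between the separate, relaxed molecules of the two sides at B3LYP-D3(BJ)/6-31G(d)//B3LYP-D3(BJ)/def2-SVP in the gas phase. Next comes a reaction energy of -37.1 kcal/mol in electronic energy between the separate, relaxed molecules of the two sides at PBE0-D3(BJ)/def2-SVP//B3LYP-D3(BJ)/def2-SVP in the gas phase. Then comes a reaction energy of -37.4 kcal/mol in electronic energy between the separate, relaxed molecules of the two sides at PBE0-D3(BJ)/def2-TZVP//B3LYP-D3(BJ)/def2-SVP in the gas phase. The series closes with a reaction energy of -43.2 kcal/mol in electronic energy between the separate, relaxed molecules of the two sides at ωB97X-D/def2-TZVP//B3LYP-D3(BJ)/def2-SVP in the gas phase.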